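For the step `FC(F)(F)O/[CH:9]=[CH:6]/[CH:1]=[CH:8]/CCCC[CH:4]=[CH2:5]>>FC(F)(F)O[C@H:9]1[CH2:5][C@@H:4]2CCCC[C@H:8]2[CH:1]=[CH:6]1`, where on its path does the saddle point lie, and where does that place it among the steps of its class?

C8-C4 forms and C9-C5 forms; C8-C1, C6-C9 and C4-C5 each drop to a single bond, and C1-C6 rises to a double bond. The step drawn here, read from left to right, is an intramolecular Diels-Alder reaction.

The reactant `[CH2:5]=[CH:4]CCCC/[CH:8]=[CH:1]/[CH:6]=[CH:9]/OC(F)(F)F` is a single open chain that holds both reacting units. One unit is the diene, the four carbons C9, C6, C1 and C8, drawn with a double bond between C9 and C6, a double bond between C1 and C8, and a single bond between C6 and C1. Both of these double bonds are drawn with the E geometry. The other unit is the double bond between C4 and C5, which stands at the end of the chain. A tether of four methylene groups links C8 to C4.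

The reacting atoms bear the following groups. C9 carries one hydrogen and the trifluoromethoxy group, bound through its oxygen atom. C6 and C1, the inner carbons of the diene, each carry one hydrogen and nothing else. C8 carries one hydrogen and one end of the tether. C4 carries one hydrogen and the other end of the tether. C5 is a methylene end with two hydrogens. Each end of the diene thus bears one group beyond its hydrogen, and the two new bonds join the tethered C8 to the tethered C4 and the oxygen-bearing C9 to the methylene end C5.

The product `FC(F)(F)O[C@@H:9]1[CH:6]=[CH:1][C@@H:8]2CCCC[C@H:4]2[CH2:5]1` holds two six-membered rings that share one bond. The shared bond is C8-C4, a new bond. One ring runs through C9, C5, C4, C8, C1 and C6 and keeps the double bond C1-C6, with C6 joined to C9 and C1 joined to C8. The other ring consists of C8, C4 and the four methylene groups of the tether. The trifluoromethoxy group stays on C9, which now also has C5 as a neighbour. C9, C4 and C8 are drawn as stereocentres in the product.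

At B3LYP-D3(BJ)/def2-SVP in the gas phase: electronic energies, counted from the minimum at the reactant end of the path; a bond's progress is the share made of its change in Wiberg bond order between the path's two ends. The barrier comes to 15.3 kcal/mol, the reaction energy to -46.4 kcal/mol. At the saddle point C8-C4 measures 2.28 Å (bond order 0.33) and C9-C5 measures 2.25 Å (bond order 0.34). 34%: so far, on the mean, the two forming bonds have come at the saddle point; over 166 steps of the class, computed alike, the median is 35%, and the middle eight tenths run from 33% to 38%: this step lies at the lower edge of that span, within a point of its end. Up to a reaction energy of -36.3 kcal/mol, their median, these steps make up the more downhill half, with saddle points at a median of 34%; the other half at 37%: in this class the bonds have come less far at the saddle points of the more downhill steps; this step is of the more downhill half. Beside two other classes computed alike, from the most downhill on, each with its median reaction energy and the median of how far the bonds have come at its saddle points: this step's own class, 166 steps: -36.3 kcal/mol, 35%; 43 steps of the kind a retro-Diels-Alder loss of an alkene from a bicyclooctadiene to an arene: -10.3 kcal/mol, 50%; 508 steps of the kind a [1,5]-sigmatropic hydrogen shift: -3.4 kcal/mol, 49%. In this step's class the bonds have come within 3 points of the class's median in eight of ten or more of the steps: so much to allow for on a next step of the class; less far the more downhill that next step is.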